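Student: What happens, bond by bond, when this amine meets this carbonyl oxide?

Tutor: Let us read the bonds that have to be made and broken straight off the drawing, `C[C:8](C)=[O+:3][O-:5].CC(C)C[NH2:7]>>CC(C)C[NH:7][C:8](C)(C)[O:3][OH:5]`. C8-N7 forms, O5-H7 forms and N7-H7 breaks, and C8-O3 drops to a single bond. The step drawn here, read from left to right, is an addition of an N-H bond across a carbonyl oxide.

Take the left side first. C8 carries two methyl groups and a double bond to O3; O3 bears a formal positive charge and is bonded to O5, which bears a formal negative charge. N7 is the nitrogen of the amine: it holds two hydrogens, H7 among them, and a methylene group that leads on to a branched carbon with two methyl groups of its own.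

Now the right side. N7 keeps one hydrogen and is bonded to C8, which has four single bonds: to N7, to O3 and to its two methyl groups. O3 and O5 stay bonded to each other, and O5 ends the chain with the former H7 on it. Both formal charges are gone.

Before we follow the path, two conventions. For the energies, the level is B3LYP-D3(BJ)/def2-SVP in the gas phase, the energies are given in electronic energy and a barrier is counted from the complex of the two partners, unless something else is named. For the bonds, by bond order is meant the Wiberg bond order in the IAO basis.

Where on the path does the transition state lie? The transition state comes at 25% of the stretch of the path in which the bonds change. The climb to that saddle point comes out as a 4.7 kcal/mol barrier above the complex of the two partners, in electronic energy at B3LYP-D3(BJ)/def2-SVP in the gas phase. Beside it stands a 3.9 kcal/mol barrier above the complex of the two partners, in electronic energy at ωB97M-V/def2-TZVP//B3LYP-D3(BJ)/def2-SVP in the gas phase.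

How far have the bond changes come there? Judged by how far the bond changes have come at the transition state, 14% on average (under 40% early, over 60% late), the transition state is early; the per cent of the stretch says where it lies on the way, which is another measure.

At C8 and N7, the new bond is the thing to watch. 50% into the stretch of the path in which the bonds change, the electronic energy at B3LYP-D3(BJ)/def2-SVP in the gas phase stands at 2.8 kcal/mol above the complex of the two partners; C8-N7 is 1.87 Å long (bond order 0.56), O5-H7 is 1.65 Å long (0.18), N7-H7 is 1.09 Å long (0.72).

Do the bonds change together or one after the other? Along the path O5-H7 lags behind C8-N7. Along the path N7-H7 lags behind C8-N7. And how do the two bonds at H7 stand to each other? Along the path O5-H7 and N7-H7 change together.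

Now take H7, with O5-H7 and N7-H7 as the bonds to read. 96% into the stretch of the path in which the bonds change, the electronic energy at B3LYP-D3(BJ)/def2-SVP in the gas phase stands at 24.9 kcal/mol below the complex of the two partners; C8-N7 is 1.50 Å long (bond order 0.97), O5-H7 is 1.00 Å long (0.74), N7-H7 is 1.75 Å long (0.13). At 96% of that stretch the path is not yet at its end: the energy there lies 5.0 kcal/mol above the minimum at the product end of the path. The whole step has a reaction energy that comes to -29.9 kcal/mol between the minima at the two ends of the path, in electronic energy at B3LYP-D3(BJ)/def2-SVP in the gas phase.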